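In the reaction `C[Si](C)(C)O[CH2:1]/[CH:2]=[CH:3]\[CH:6]=[CH2:7]>>C[Si](C)(C)O/[CH:1]=[CH:2]/[CH:3]=[CH:6]\[CH3:7]`, C1 is a methylene carbon that bears the oxygen of a trimethylsilyl ether, H1 and a second hydrogen. Next to it stands C2, one end of the C2-C3 double bond. C3 is joined to C6, and C6 is the inner carbon of a terminal vinyl group whose methylene end is C7. The five carbons C1, C2, C3, C6 and C7 thus form one open chain with two conjugated double bonds. The C2-C3 double bond is drawn cis: C1 and C6 stand on the same side of it. Silicon and its three methyl groups lie beyond the oxygen, outside the named atoms.

Counting hydrogens at the two ends of the chain tells what happens. C1 holds two hydrogens in the reactant and one in the product; C7 holds two in the reactant and three in the product, where it is a methyl group. H1 has therefore passed from C1 to C7. One bond forms and one breaks, both of them to H1, and the carbon skeleton stays as it was. The double bonds shift by one position along the chain, from C2-C3 and C6-C7 to C1-C2 and C3-C6. In the product the oxygen stands on a doubly bonded carbon, with the oxygen and C3 trans across C1-C2, while C2 and C7 are cis across C3-C6. The silicon-oxygen bond is untouched. How high is the barrier to this transfer of H1?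

Each number in a solvent rests on single points at the gas-phase geometries, in electronic energy at B3LYP-D3(BJ)/def2-SVP, and is set against the gas phase; the barrier is counted from the minimum at the reactant end of the path; up to 0.5 kcal/mol counts as about the same. For the passage of H1 from C1 to C7 the calculation gives a barrier of 27.4 kcal/mol in the gas phase. For acetonitrile, the conductor-like model raises the barrier by 0.1 kcal/mol; SMD lowers it by 0.3 kcal/mol: both count as about the same as in the gas phase. For toluene, the conductor-like model raises the barrier by 0.1 kcal/mol; SMD lowers it by 0.2 kcal/mol: both count as about the same as in the gas phase. Acetonitrile and toluene leave the barrier about where the other does, 0.0 kcal/mol apart, both in the conductor-like model. The charges are IAO charges. The named atoms are the chain carbons C1, C2, C3, C6 and C7 and the migrating H1: H1-C1 breaks, H1-C7 forms, C1-C2 and C3-C6 rise to double bonds, and C2-C3 and C6-C7 drop to single bonds. At the transition state the named atoms bear 0.11 e more charge, signs aside, than at the reactant end of the path. Take 100 steps computed alike whose named atoms bear over 0.10 e more charge, signs aside, at the transition state: acetonitrile in the conductor-like model lowers the barrier in 64 of them, leaves it about the same in 21 and raises it in 15; this step is among the 21 with about the same barrier; in SMD acetonitrile leaves this step's barrier about the same.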